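Let us begin with what the forecaster can see. It sees the structures and the bonds that change, and it sees no number of the calculation. So we put the same thing on the board: `CC(C)/[CH:9]=[S+:2]/[O-:8].C[C:4](C1CC1)=[CH2:3]>>CC(C)[C@H:9]1[S:2][O:8][CH2:3][C@@:4]1(C)C1CC1`.

The step drawn here, read from left to right, is a 1,3-dipolar cycloaddition of a sulfine (a thiocarbonyl oxide) to an alkene.

Partner A is `CC(C)/[CH:9]=[S+:2]/[O-:8]`, which bears S2, O8 and C9, and partner B is `[CH2:3]=[C:4](C)C1CC1`, which bears C3 and C4. As drawn, S2 carries the positive charge and O8 the negative one, and C9 carries the isopropyl group. C4 carries a methyl group and a cyclopropyl group, and C3 is the methylene end. Two bonds form, C9-C4 and O8-C3. C4-C3 drops to a single bond, and so does C9-S2. The ring in the product has five atoms: C9, S2, O8, C3 and C4.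

Now the forecaster's line of thought. The forecaster reasoned that O8 would reach for the open terminal carbon C3 and push electron density out of the alkene. The forecaster reasoned that methyl and cyclopropyl would stabilize positive charge on C4, and that C9 would then capture it. The forecaster expected C9-C4 to lag far behind O8-C3 because bringing the isopropyl-bearing C9 up to the substituted C4 should be costly. The forecaster guessed a distance for each forming bond, and it expected O8-C3 to be the shorter. The forecaster thought the oxygen end of a sulfine poorly delocalized and the step electronically demanding, and it guessed a barrier from that. The forecaster concluded that the transition state would be central because O8-C3 should be well on its way while C9-C4 should only be starting.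

We turn to the calculation and begin with geometry. The optimised structure has a single imaginary frequency of 450i cm-1, and of the stretching of the two forming bonds in the imaginary mode, C9-C4 makes up 51%. The saddle point places C9-C4 at 2.26 Å at the transition state.

The forecast of 2.50 Å for C9-C4 is 0.24 Å longer than the calculated value.

At the oxygen end we find O8-C3 at 2.07 Å.

The forecast of 2.00 Å for O8-C3 is 0.07 Å shorter than the calculated value and counts as a hit.

To compare, the ring has C9-C4 at 1.57 Å at the product end of the path and O8-C3 at 1.42 Å.

Bond orders come next, and bond orders are Wiberg bond orders in the IAO basis and charges are IAO charges, at B3LYP-D3(BJ)/def2-SVP. The bond order of C9-C4 at the transition state, 0.37, and that of O8-C3, 0.38, are about the same. The three bonds already drawn in the partners carry a bond order of 1.30 for C9-S2 at the transition state, a bond order of 1.46 for C4-C3 and a bond order of 1.12 for S2-O8. On average the two forming bonds stand at 38% of their change in bond order, with a synchronicity of 0.99 at the transition state. At the transition state, O8-C3 and C9-C4 are about equally far along, and along the path the bonds change in one stage. The two bonds thus form more evenly than the forecaster expected when it guessed that C9-C4 would lag far behind. As to the look of the transition state, the blind forecast that the transition state would be central does not hold: the saddle point is early.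

Between the partners, partner B has given up 0.10 e of charge at the transition state, and partner A has taken up 0.10 e of charge at the transition state. We add the frontier orbitals to the board. The gap from the HOMO of partner B to the LUMO of partner A at B3LYP-D3(BJ)/def2-SVP, 4.7 eV, is smaller than the gap from the HOMO of partner A to the LUMO of partner B at B3LYP-D3(BJ)/def2-SVP, 7.1 eV.

Energies are the last thing we write up. Barriers are counted from the separated molecules; unless something else is named they are given in electronic energy with zero-point energy, in the gas phase, at ωB97M-V/def2-TZVP//B3LYP-D3(BJ)/def2-SVP. Each partner pays for its shape at the saddle point, and the electronic distortion energy of partner A at B3LYP-D3(BJ)/def2-SVP in the gas phase, 14.7 kcal/mol, is larger than that of partner B, 10.9 kcal/mol. Against that bill stands an electronic interaction energy of -14.0 kcal/mol between the two distorted partners at the transition state at B3LYP-D3(BJ)/def2-SVP in the gas phase. For the whole step the calculation gives a reaction energy of -26.8 kcal/mol in electronic energy with zero-point energy between the separate, relaxed molecules of the two sides at ωB97M-V/def2-TZVP//B3LYP-D3(BJ)/def2-SVP in the gas phase. Now the climb itself. One figure for it is an 11.5 kcal/mol barrier in electronic energy above the separated molecules at B3LYP-D3(BJ)/def2-SVP in the gas phase. The figure we carry on the board is a 24.8 kcal/mol barrier in electronic energy with zero-point energy above the separated molecules at ωB97M-V/def2-TZVP//B3LYP-D3(BJ)/def2-SVP in the gas phase.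

The blind forecast of 17.0 kcal/mol for the barrier in electronic energy with zero-point energy above the separated molecules at ωB97M-V/def2-TZVP//B3LYP-D3(BJ)/def2-SVP in the gas phase lies 7.8 kcal/mol under the calculated value.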